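`[BH3-:7][NH3+:9].CCC[C:1](COC)=[O:6]`

The carbonyl carbon C1 carries a propyl chain and a methoxymethyl group, and it is doubly bonded to O6. In the other molecule, boron B7 carries three hydrogens, H7 among them, and is bonded to nitrogen N9, which also carries three hydrogens, H9 among them. Boron bears a formal minus charge and nitrogen a formal plus charge.

The step as drawn is `[BH3-:7][NH3+:9].CCC[C:1](COC)=[O:6]>>[BH2:7][NH2:9].CCC[C@@H:1](COC)[OH:6]`.

Which bonds must change? H9-O6 and H7-C1 form, H9-N9 and B7-H7 break, and C1-O6 drops to a single bond.

The step drawn here, read from left to right, is a transfer of two hydrogens from an amine borane to a carbonyl group.

How high should the barrier be, and how far downhill should the step go? The forecaster reasoned that hydridic H7 and protic H9 would reach the two ends of the polarized carbonyl in one cyclic arrangement. A dialkyl ketone should be less electrophilic at carbon than an aldehyde. The methoxymethyl group was expected to sharpen that electrophilicity a little through its inductive pull. The barrier should therefore lie above that of a small aldehyde. The forecaster argued that it should still lie below that of an electron-rich ketone because the two transfers would assist each other. The loss of two hydrogens from the amine borane was expected to be mildly favorable. The carbonyl side should be distinctly favorable because new bonds to hydrogen would replace the weaker pi component. The forecaster concluded that the whole step would be clearly exothermic.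

What, then, is the barrier? What follows is electronic energy at ωB97M-V/def2-TZVP on geometries from B3LYP-D3(BJ)/def2-SVP in the gas phase wherever nothing else is named, with each barrier counted from the separated molecules. The calculation finds a barrier of 5.9 kcal/mol in electronic energy above the separated molecules at ωB97M-V/def2-TZVP//B3LYP-D3(BJ)/def2-SVP in the gas phase. The blind forecast of 24.0 kcal/mol for the barrier in electronic energy above the separated molecules at ωB97M-V/def2-TZVP//B3LYP-D3(BJ)/def2-SVP in the gas phase lies 18.1 kcal/mol over the calculated value.

Does zero-point energy change this? Going from electronic energy to electronic energy with zero-point energy at B3LYP-D3(BJ)/def2-SVP in the gas phase moves the barrier, counted from the separated molecules, by 0.4 kcal/mol, which counts as about the same. The saddle point stands at a barrier of 5.5 kcal/mol in electronic energy with zero-point energy above the separated molecules at ωB97M-V/def2-TZVP//B3LYP-D3(BJ)/def2-SVP in the gas phase.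

What of enthalpy? Going from electronic energy to enthalpy at B3LYP-D3(BJ)/def2-SVP in the gas phase lowers the barrier, counted from the separated molecules, by 1.6 kcal/mol. This kind of energy yields a barrier of 4.3 kcal/mol in enthalpy above the separated molecules at ωB97M-V/def2-TZVP//B3LYP-D3(BJ)/def2-SVP in the gas phase.

And free energy? Going from electronic energy to free energy (harmonic, 1 atm) at B3LYP-D3(BJ)/def2-SVP in the gas phase raises the barrier, counted from the separated molecules, by 11.6 kcal/mol. The saddle point now has a barrier of 17.5 kcal/mol in free energy (harmonic, 1 atm) above the separated molecules at ωB97M-V/def2-TZVP//B3LYP-D3(BJ)/def2-SVP in the gas phase.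

Does the treatment of soft vibrations matter? The treatment of low modes after Grimme places each vibration's entropy between that of a harmonic oscillator and that of a free rotor, nearer the rotor the softer the vibration, while zero-point energy and enthalpy stay harmonic. Here the step shows a barrier of 17.5 kcal/mol in free energy (low modes after Grimme, 1 atm) above the separated molecules at ωB97M-V/def2-TZVP//B3LYP-D3(BJ)/def2-SVP in the gas phase.

One question remains for the barrier: the standard state. Going from electronic energy to free energy (harmonic, 1 M) at B3LYP-D3(BJ)/def2-SVP in the gas phase raises the barrier, counted from the separated molecules, by 9.7 kcal/mol. That choice yields a barrier of 15.6 kcal/mol in free energy (harmonic, 1 M) above the separated molecules at ωB97M-V/def2-TZVP//B3LYP-D3(BJ)/def2-SVP in the gas phase. The Grimme treatment gives a barrier of 15.6 kcal/mol in free energy (low modes after Grimme, 1 M) above the separated molecules at ωB97M-V/def2-TZVP//B3LYP-D3(BJ)/def2-SVP in the gas phase.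

Where does the step lead? The path yields a -10.8 kcal/mol reaction energy in electronic energy between the minima at the two ends of the path at B3LYP-D3(BJ)/def2-SVP in the gas phase. The same path shows a -11.9 kcal/mol reaction energy in electronic energy between the minima at the two ends of the path at ωB97M-V/def2-TZVP//B3LYP-D3(BJ)/def2-SVP in the gas phase. The step has a -22.2 kcal/mol reaction energy in electronic energy between the separate, relaxed molecules of the two sides at ωB97M-V/def2-TZVP//B3LYP-D3(BJ)/def2-SVP in the gas phase. The blind forecast of -20.0 kcal/mol for the reaction energy in electronic energy between the separate, relaxed molecules of the two sides at ωB97M-V/def2-TZVP//B3LYP-D3(BJ)/def2-SVP in the gas phase lies 2.2 kcal/mol over the calculated value.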